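The question is how high the barrier of the reaction `c1ccc([C:7]#[N+:9][CH2-:8])cc1.FC(F)(F)C[C:6]#[CH:4]>>FC(F)(F)C[C:6]1=[CH:4][C:7](c2ccccc2)=[N:9][CH2:8]1` lies and what its transition state looks like.

The forecaster could see the structures, the bonds that change, the level, the medium and what was asked; it saw no number of the calculation. As drawn, from left to right, this step is a 1,3-dipolar cycloaddition of a nitrile ylide to an alkyne. Partner A is `[CH2-:8][N+:9]#[C:7]c1ccccc1`, which bears C7, C8 and N9, and partner B is `[CH:4]#[C:6]CC(F)(F)F`, which bears C4 and C6. In partner A the phenyl ring sits on C7, C7 is joined to N9 by a triple bond as drawn, and N9 is joined to the methylene carbon C8. N9 carries the formal positive charge and C8 the formal negative charge. In partner B, C4 is the terminal alkyne carbon, and C6 bears a methylene group that carries the trifluoromethyl group. The bonds that form are C7-C4 and C8-C6. The product `FC(F)(F)C[C:6]1=[CH:4][C:7](c2ccccc2)=[N:9][CH2:8]1` holds a five-membered ring. As drawn there, C7 is double-bonded to N9 and C4 is double-bonded to C6.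

The forecaster reasoned that C8 would be the most nucleophilic site, which is probably mistaken: in a nitrile ylide of this kind that site is usually the nitrile carbon, C7. It thought that C7 would have carbene-like character and could react as nucleophile and as electrophile. The forecaster argued that the filled orbital of the dipole should donate into the empty orbital of the alkyne. The trifluoromethyl group should lower that empty orbital somewhat, but the forecaster judged this a weak activation. The forecaster concluded that a very reactive dipole and a strongly exothermic ring closure should still make for a low barrier. It expected the largest lobe of the empty orbital on the terminal carbon C4. The forecaster reasoned that C7 should therefore reach C4 readily and that C7-C4 would be the more advanced of the two bonds. It expected C8-C6 to remain long at the transition state. Both distances should stay beyond bonding values, and the alkyne should hardly bend. The forecaster concluded that the transition state would be early.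

Now the structure at the top of the path. The saddle point has a single imaginary frequency of 287i cm-1, and along the path the bonds change in one stage. Take the bond from C7 to the terminal carbon C4: the optimised structure has C7-C4 at 2.44 Å at the transition state. The forecast of 2.20 Å for C7-C4 was 0.24 Å too short. Between C8 and the substituted alkyne carbon C6 the calculation finds C8-C6 at 2.55 Å. The forecast of 2.75 Å for C8-C6 was 0.20 Å too long. The finished bonds come to C7-C4 at 1.48 Å at the product end of the path and C8-C6 at 1.51 Å.

Next comes the motion over the saddle point. Of the stretching of the two forming bonds in the imaginary mode, C7-C4 makes up 31%. Of the stretching of the two forming bonds in the imaginary mode, C8-C6 makes up 69%.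

Now the bonding. Bond orders are Wiberg bond orders in the IAO basis and charges are IAO charges, at B3LYP-D3(BJ)/def2-SVP. On that scale the saddle point carries C7-C4 with a bond order of 0.21 at the transition state and C8-C6 with a bond order of 0.18. Beside them stand C4-C6 with a bond order of 2.66 and C8-N9 with a bond order of 1.48. On average the two forming bonds stand at 18% of their change in bond order, and C8-C6 and C7-C4 are about equally far along at the transition state. The same structure has a synchronicity of 1.00 at the transition state. The blind forecast that the transition state would be early holds: this is an early transition state.

Next the frontier orbitals. Partner A has the HOMO of partner A at -5.4 eV at B3LYP-D3(BJ)/def2-SVP and the LUMO of partner A at -1.6 eV at B3LYP-D3(BJ)/def2-SVP. Partner B has the HOMO of partner B at -7.9 eV at B3LYP-D3(BJ)/def2-SVP and the LUMO of partner B at 0.5 eV at B3LYP-D3(BJ)/def2-SVP. Across the pair, the gap from the HOMO of partner A to the LUMO of partner B at B3LYP-D3(BJ)/def2-SVP, 5.9 eV, is smaller than the gap from the HOMO of partner B to the LUMO of partner A at B3LYP-D3(BJ)/def2-SVP, 6.4 eV. On the side of the charges, partner A has given up 0.12 e of charge at the transition state.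

For the energies, unless something else is named, an energy here is an electronic energy at ωB97M-V/def2-TZVP on geometries from B3LYP-D3(BJ)/def2-SVP in the gas phase, and a barrier is counted from the separated molecules. The whole step comes with a reaction energy of -97.9 kcal/mol in electronic energy between the separate, relaxed molecules of the two sides at ωB97M-V/def2-TZVP//B3LYP-D3(BJ)/def2-SVP in the gas phase. The last quantity is the barrier. Keeping the structures of the saddle point and of the minima on both sides as B3LYP-D3(BJ)/def2-SVP gave them, the barrier in electronic energy above the separated molecules in the gas phase is 4.6 kcal/mol at B3LYP-D3(BJ)/def2-SVP, 3.4 kcal/mol at B3LYP-D3(BJ)/6-31G(d), 6.9 kcal/mol at M06-2X/6-311+G(d,p), 4.9 kcal/mol at PBE0-D3(BJ)/def2-TZVP and 7.4 kcal/mol at ωB97M-V/def2-TZVP. The blind forecast of 8.5 kcal/mol for the barrier in electronic energy above the separated molecules at ωB97M-V/def2-TZVP//B3LYP-D3(BJ)/def2-SVP in the gas phase was 1.1 kcal/mol too high, which counts as a hit.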